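What happens in this step, and which bonds change between which atoms?

Begin with the groups on the reacting atoms in the drawing, `C=[C:1]([O:4][C:2](=C)C)[NH2:9]>>C=[C:2](C)[NH2:9].C=[C:1]=[O:4]`. C1 bears an amino group, N9, and a methylene end held by a double bond; C2 bears a methyl group and a methylene end, also held by a double bond; O4 bridges the two carbons. The class of this step gathers steps that start from one molecule, drawn from two public data sets and recomputed at one level, in each of which, as here, a carbon-nitrogen bond forms, a carbon-nitrogen bond breaks, a carbon-oxygen bond breaks and a carbon-oxygen single bond becomes a double bond. Of a structure only the changing bonds, and which of them have an atom in common, decide on membership; 10 non-hydrogen atoms is the largest member's size.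

The reactant, `C=[C:2](C)[O:4][C:1](=C)[NH2:9]`, is one molecule, an ether, and the products are two molecules, `C=[C:2](C)[NH2:9]` and `C=[C:1]=[O:4]`. Four bonds change, and they share atoms: C1-N9 and C2-N9 have N9 in common, C2-O4 and C1-O4 have O4 in common, C1-N9 and C1-O4 meet at C1, and C2-N9 and C2-O4 meet at C2. Two bonds break, C2-O4 and C1-N9. One new bond forms, C2-N9. C1-O4 rises to a double bond. At the saddle point, C1, O4, C2 and N9 form a ring of four atoms. In `C=[C:2](C)[NH2:9]`, C2 now bears N9 where it bore O4. In `C=[C:1]=[O:4]`, a ketene, C1 now bears two double bonds, one to O4 and one to the methylene carbon.

One level throughout, B3LYP-D3(BJ)/def2-SVP, gas phase, geometries and harmonic frequencies included; in this class one molecule passes through the saddle point; each barrier is taken from the minimum at the reactant end of the path. At absolute zero the vibrations still hold energy, the zero-point energy; its change up to the saddle point corrects the electronic barrier. -1.6 kcal/mol: that is the correction of this step, whose barrier is 57.0 kcal/mol in electronic energy and 55.4 kcal/mol with zero-point energy. Over 123 counted steps of the class: a median correction of -1.9 kcal/mol, -2.9 kcal/mol to -1.2 kcal/mol for four in five; this step's correction lies inside that range. To estimate a further step of this class, take 1.9 kcal/mol off its electronic barrier and expect to be within 1.0 kcal/mol, as for at least four in five counted steps. What the median correction gives here, 55.1 kcal/mol, misses the computed 55.4 kcal/mol by 0.3 kcal/mol: inside the margin.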